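How do I read the barrier of this step, beginning from the two molecules as they are drawn?

Begin with what sits on the reacting atoms, and read it from `Fc1cccc([CH2:7][OH:8])c1.C/[CH:1]=[N:4]/C>>Fc1cccc([CH:7]=[O:8])c1.C[CH2:1][NH:4]C`. The step drawn here, read from left to right, is an uncatalysed transfer of two hydrogens from an alcohol to an imine.

Take the alcohol, `[OH:8][CH2:7]c1cccc(F)c1`, and look at its carbon C7. C7 carries a benzene ring, the oxygen O8 and two hydrogens. Only one of these two hydrogens, called H7 here, moves, and the other one stays on C7 throughout. O8 carries H8 and nothing else beyond C7. The ring has six carbons, and a fluorine sits on one of them, meta to the ring carbon that bears C7. Neither the fluorine nor any bond of the ring stands among the bonds that change.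

Now the imine, `C/[CH:1]=[N:4]/C`, which has four heavy atoms. C1 carries a methyl group, one hydrogen and the double bond to N4. N4 carries a second methyl group and, as drawn, no hydrogen. Both methyl groups stay where they are.

Six bonds change, and they fall into three pairs. H7-C7 breaks and H7-C1 forms, so one hydrogen passes from the carbon of the alcohol to the carbon of the imine. O8-H8 breaks and H8-N4 forms, so the other hydrogen passes from oxygen to nitrogen. C7-O8 rises to a double bond, and C1-N4 drops to a single bond. The two molecules exchange hydrogens and stay two molecules: no bond between a heavy atom of one and a heavy atom of the other appears on either side of the arrow.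

What is new stands in `[O:8]=[CH:7]c1cccc(F)c1`, an aldehyde whose carbon C7 bears the ring, one hydrogen and the double bond to O8, and in `C[CH2:1][NH:4]C`, a secondary amine whose C1 bears two hydrogens beside its methyl group and whose N4 now bears the former H8.

B3LYP-D3(BJ)/def2-SVP for energies, geometries and harmonic frequencies alike, ideal gases at 298.15 K and 1 atm each; in this class two molecules meet at the saddle point, and barriers count from the separated molecules. From electronic to Gibbs free energy a barrier adds three changes: zero-point energy, thermal enthalpy, and entropy times minus the temperature. In electronic energy 15.7 kcal/mol, in free energy 26.5 kcal/mol: this reaction's correction comes to +10.8 kcal/mol. Two molecules become one unit at the saddle point, so free motion turns into vibration: the entropy term alone comes to +13.2 kcal/mol. Over 76 counted reactions of the class: a median of +10.6 kcal/mol, +10.0 kcal/mol to +12.3 kcal/mol for four in five; here it lies inside that range. A margin of 1.7 kcal/mol around the electronic barrier plus 10.6 kcal/mol took in at least four in five of these reactions: keep it for a further reaction. Here: 15.7 kcal/mol plus 10.6 kcal/mol makes 26.3 kcal/mol, against 26.5 kcal/mol computed: 0.2 kcal/mol apart, inside the margin. On the same geometries the more reliable ωB97M-V/def2-TZVP gives this step an electronic barrier of 26.3 kcal/mol.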